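`C[Si](C)(C)[N:4]=[N+:5]=[N-:8].C/[CH:9]=[CH:1]/C#N`

Both reactions start from the same azide, `C[Si](C)(C)[N:4]=[N+:5]=[N-:8]`, whose N4 carries the trimethylsilyl group and whose N8 is the free end. The partner is a trans alkene with a methyl group on C9. What varies is the group on C1, an atom that itself receives a new bond: a cyano group in `C/[CH:9]=[CH:1]/C#N`, a methyl group in `C/C=C/C`.

Which bonds must change? N4-C1 forms and N8-C9 forms, so a five-membered ring closes, as written in `C[Si](C)(C)[N:4]=[N+:5]=[N-:8].C/[CH:9]=[CH:1]/C#N>>C[Si](C)(C)[N:4]1[N:5]=[N:8][C@H:9](C)[C@H:1]1C#N`. The varied group therefore ends up on the ring carbon next to the silylated nitrogen.

What would one expect from the structures alone? The forecaster reasoned that the silylated azide would act as the donor partner through its terminal nitrogen. It reasoned that a conjugated cyano group on C1 would bring the empty orbital of the alkene down and would shrink the orbital gap that counts. The dimethyl alkene was expected to offer no strongly favourable orbital pairing, and its transition state was expected to be less stabilized. The forecaster also thought that the cyano group could take up negative charge building on C1, which a methyl group could not. The cyano member was therefore expected to have the clearly lower barrier.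

For all energies that come now, the level is ωB97M-V/def2-TZVP//B3LYP-D3(BJ)/def2-SVP in the gas phase and the energies are given in electronic energy, unless something else is named; a barrier is counted from the separated molecules. On the order of the two members, the blind forecast that the cyano member would have the lower barrier holds: the barrier in electronic energy above the separated molecules at ωB97M-V/def2-TZVP//B3LYP-D3(BJ)/def2-SVP in the gas phase for the methyl member, 23.7 kcal/mol, is higher than that for the cyano member, 21.5 kcal/mol. Between the two, the barrier in electronic energy above the separated molecules at ωB97M-V/def2-TZVP//B3LYP-D3(BJ)/def2-SVP in the gas phase of the cyano member lies 2.2 kcal/mol below that of the methyl member. As to the size of that gap, the blind forecast of 5.0 kcal/mol for the gap by which the cyano member would lie below the other, both barriers taken in electronic energy above the separated molecules at ωB97M-V/def2-TZVP//B3LYP-D3(BJ)/def2-SVP in the gas phase, came out 2.8 kcal/mol too large.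

Where does each step end? In the calculation, the reaction energy in electronic energy between the separate, relaxed molecules of the two sides at ωB97M-V/def2-TZVP//B3LYP-D3(BJ)/def2-SVP in the gas phase for the cyano member, -20.8 kcal/mol, is higher than that for the methyl member, -25.4 kcal/mol.

How far along are the two saddle points? A word on terms: by bond order is meant the Wiberg bond order in the IAO basis, by charge the IAO charge, at B3LYP-D3(BJ)/def2-SVP. For the new bonds, on average the two forming bonds stand at 42% of their change in bond order at the transition state of the cyano member, and the transition state of the cyano member is central. With two methyl groups, on average the two forming bonds stand at 37% of their change in bond order at the transition state of the methyl member, and the transition state of the methyl member is early. On how evenly the bonds change, the synchronicity at the transition state of the methyl member, 0.95, is larger than that at the transition state of the cyano member, 0.89.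

What charge sits on the reacting atoms? The varied group stands on C1, and there the charge on C1 at the transition state of the methyl member, -0.08 e, is more positive than that at the transition state of the cyano member, -0.17 e. Its bonding partner is N4, where the charge on N4 at the transition state of the methyl member, -0.46 e, is more negative than that at the transition state of the cyano member, -0.41 e. At the other end of the azide, the charge on N8 at the transition state of the methyl member, -0.20 e, and that at the transition state of the cyano member, -0.20 e, are about the same. That leaves C9, for which the charge on C9 at the transition state of the methyl member, -0.13 e, is more negative than that at the transition state of the cyano member, -0.09 e.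

Which of these charges goes along with the barrier here?

In this pair the lower barrier in electronic energy above the separated molecules at ωB97M-V/def2-TZVP//B3LYP-D3(BJ)/def2-SVP in the gas phase goes with the less negative charge on C9 at the transition state.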